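Which bonds have to be made and which broken in `C[N-:9][N+:1]#[C:2]C1CC1.CN(C)[C:7]#[N:4]>>CN(C)[c:7]1[n:9](C)[n:1][c:2](C2CC2)[n:4]1`? C2-N4 and N9-C7 form, and the drawing has no bond that breaks.

As drawn, from left to right, this step is a 1,3-dipolar cycloaddition of a nitrile imine to a cyano group.

What does each molecule bring to those two bonds? In the left-hand molecule, N9 carries a methyl group and the negative formal charge, N1 carries the positive formal charge, and C2 carries the cyclopropyl ring. In the right-hand molecule, C7 carries the dimethylamino group and N4 stands at the end of the cyano group. C2 is joined to N1 and N1 to N9, while C7 is joined to N4, so the new bonds close a ring of five atoms in the product: C7, N9, N1, C2 and N4. Each group stays on its atom in that ring.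

Where does the saddle point of this step come from? It was optimised at B3LYP-D3(BJ)/def2-SVP, as were the minima on both sides. The levels B3LYP/6-31G(d) and M06-2X/6-311+G(d,p) are single points on those geometries. At the saddle point, the reacting atoms form a ring of five atoms.

Three questions are open. What does each of the single-point levels do to the barrier? How high is the barrier at each level? What reaction energy belongs to each? Here the level is B3LYP-D3(BJ)/def2-SVP in the gas phase, energies are told in electronic energy and a barrier is measured from the separated molecules, save where something else is named.

What does the first of the single-point levels do to the barrier?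

Set against B3LYP-D3(BJ)/def2-SVP, B3LYP/6-31G(d)//B3LYP-D3(BJ)/def2-SVP raises the barrier, counted from the separated molecules, by 6.2 kcal/mol; both barriers are in electronic energy in the gas phase.

And the second?

Set against B3LYP-D3(BJ)/def2-SVP, M06-2X/6-311+G(d,p)//B3LYP-D3(BJ)/def2-SVP raises the barrier, counted from the separated molecules, by 3.1 kcal/mol; both barriers are in electronic energy in the gas phase.

With both shifts told, how high is the barrier itself, level by level? In the same order of levels, with the saddle point and the minima on both sides kept as optimised at B3LYP-D3(BJ)/def2-SVP, the barrier in electronic energy above the separated molecules in the gas phase comes to 3.7 kcal/mol at B3LYP-D3(BJ)/def2-SVP, 9.9 kcal/mol at B3LYP/6-31G(d) and 6.8 kcal/mol at M06-2X/6-311+G(d,p).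

Now the reaction energies, taken in that order again. For the step as drawn, the calculation arrives at a reaction energy of -87.4 kcal/mol between the separate, relaxed molecules of the two sides, in electronic energy at B3LYP-D3(BJ)/def2-SVP in the gas phase. Next stands a reaction energy of -79.1 kcal/mol between the separate, relaxed molecules of the two sides, in electronic energy at B3LYP/6-31G(d)//B3LYP-D3(BJ)/def2-SVP in the gas phase. The third entry is a reaction energy of -89.1 kcal/mol between the separate, relaxed molecules of the two sides, in electronic energy at M06-2X/6-311+G(d,p)//B3LYP-D3(BJ)/def2-SVP in the gas phase.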